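The reaction as drawn, `CCC[n:5]1[n:2][n:4][c:8](-c2ccccc2)[n:6]1>>CCC[N-:5][N+:6]#[C:8]c1ccccc1.[N:2]#[N:4]`, has a propyl group on N5 and a phenyl group on C8, and these two groups are the ring's sole substituents. The step drawn here, read from left to right, is a loss of dinitrogen from a 2,5-disubstituted tetrazole to a nitrile imine. The reactant, `CCC[n:5]1[n:2][n:4][c:8](-c2ccccc2)[n:6]1`, is a five-membered ring of four nitrogen atoms and one carbon atom. Going round it from the atom that bears the propyl group, the ring runs N5, N2, N4, C8, N6 and back to N5. N6 stands between the two substituted atoms on one side of the ring, and the pair N2 and N4 stands between them on the other. N2, N4 and N6 carry no substituent. The propyl group is joined to N5 through its methylene end, and the phenyl group is joined to C8 through one of its ring carbons. Two bonds of the ring break: C8-N4 and N5-N2. Both lie on the side of the ring that holds N2 and N4, so this pair of atoms leaves as one molecule, `[N:2]#[N:4]`. No hydrogen moves, and the bonds to the propyl and phenyl groups stay in place. The remaining ring atoms, N5, N6 and C8, stay linked as an open chain, `CCC[N-:5][N+:6]#[C:8]c1ccccc1`. New in this chain is the triple bond C8-N6, with a formal positive charge on N6 and a formal negative charge on N5, which still bears the propyl group. The new molecule of dinitrogen holds N2-N4 as a triple bond.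

Electronic energies in the gas phase, barriers from the minimum at the reactant end of the path; both levels on geometries from B3LYP-D3(BJ)/def2-SVP. Between M06-2X/def2-TZVP and ωB97M-V/def2-TZVP this step's barrier moves by +1.3 kcal/mol: from 50.9 kcal/mol to 52.2 kcal/mol. Of its class 55 steps are computed alike: for them that move has a median of +1.3 kcal/mol, and eight of ten lie between +1.0 kcal/mol and +1.5 kcal/mol: this step lies inside that span. The barrier at M06-2X/def2-TZVP with the class's median added came within 0.3 kcal/mol of the barrier at ωB97M-V/def2-TZVP in eight of ten or more of these steps: allow for as much on a next step of the class. On this step itself 50.9 kcal/mol with the median added gives 52.2 kcal/mol, 0.0 kcal/mol from the 52.2 kcal/mol at ωB97M-V/def2-TZVP: within that allowance; taken as it is, the barrier at M06-2X/def2-TZVP misses that at ωB97M-V/def2-TZVP by 1.3 kcal/mol; this step is itself among the 55 steps counted.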